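`Fc1cccc(C[CH:6]=[O+:7][BH3-:4])c1`

I start with two bonds: H4-C6 forms and B4-H4 breaks, and the drawing is `Fc1cccc(C[CH:6]=[O+:7][BH3-:4])c1>>Fc1cccc(C[CH2:6][O:7][BH2:4])c1`. The step drawn here, read from left to right, is a hydride shift from boron to carbon in the Lewis adduct of a borane and a carbonyl compound. I read the left side now. C6 carries one hydrogen of its own and the methylene group that links it to the benzene ring. That ring has six carbons and one fluorine. The fluorine and the methylene group stand on ring carbons with one ring carbon between them. C6 is double-bonded to O7, and O7 carries a formal plus charge. B4 is bonded to O7 and carries a formal minus charge. It holds three hydrogens, and H4 is one of them.

I read the right side now. C6 holds the former H4, which gives C6 two hydrogens. C6-O7 drops to a single bond. B4 holds two hydrogens, and the formal charges are gone. The ring and the fluorine are drawn alike on both sides. B4 and C6 are both neighbours of O7. H4 has to pass from one neighbour of O7 to the other. That much I can read from the drawing, and I commit to it.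

Two things stay open for me: the place of the transition state and its height. I fix my terms now. The level is B3LYP-D3(BJ)/def2-SVP in the gas phase and the energies are given in electronic energy, unless something else is named; a barrier is counted from the minimum at the reactant end of the path. By bond order is meant the Wiberg bond order in the IAO basis. The path has a single stage.

Where does the transition state lie on that path? The transition state comes at 1% of the stretch of the path in which the bonds change. How far have H4-C6 and B4-H4 moved in bond order at that point? The two forming and breaking bonds have made 5% of their change in bond order at the transition state, on average: by that measure (under 40% early, over 60% late) it is early; where it lies on the way, in per cent of the stretch, is another measure. How high does that transition state stand? The calculation finds a barrier in electronic energy above the minimum at the reactant end of the path at B3LYP-D3(BJ)/def2-SVP in the gas phase that comes to 15.5 kcal/mol. Beside it stands a barrier in electronic energy above the minimum at the reactant end of the path at ωB97M-V/def2-TZVP//B3LYP-D3(BJ)/def2-SVP in the gas phase that comes to 13.6 kcal/mol.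

Now I follow H4 and its two partners, B4 and C6. 26% into the stretch of the path in which the bonds change, the electronic energy at B3LYP-D3(BJ)/def2-SVP in the gas phase stands at 12.6 kcal/mol above the minimum at the reactant end of the path; H4-C6 is 1.74 Å long (bond order 0.22), B4-H4 is 1.30 Å long (0.67). I stay with H4-C6 and B4-H4 and move on along the path. 99% into that stretch the energy stands at -15.3 kcal/mol; H4-C6 is 1.12 Å long (bond order 0.88), B4-H4 is 2.01 Å long (0.04). The point at 99% of that stretch is not the path's end: its energy stands 23.2 kcal/mol above the minimum at the product end of the path. The step has a -38.5 kcal/mol reaction energy in electronic energy between the minima at the two ends of the path at B3LYP-D3(BJ)/def2-SVP in the gas phase.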